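The two starting structures, `COc1ccc([C:3]2=[CH:4][CH2:9][O:5][C:1](=O)[C@@H:2]2C)cc1` and `COc1ccc([C:3]2=[CH:4][CH2:9][O:5][C:1](=O)[C@H:2]2C)cc1`, are six-membered unsaturated lactones, drawn as mirror images that differ in the configuration at C2. The hand drawn is arbitrary, and either enantiomer can take either of the two paths described below. The ring runs from C1 through C2, C3, C4, C9 and O5 back to C1. C1 is the carbonyl carbon of the ester group, and its carbonyl oxygen lies outside the ring. O5 is the ring oxygen, bound on its other side to the methylene carbon C9. C2 sits next to the carbonyl carbon and carries a methyl group and one hydrogen. C3 carries the aryl ring with its para methoxy group and is doubly bonded to C4. Every ring atom therefore takes part in the change, and the two substituents at the reacting centre are the methyl group on C2 and the aryl ring on C3.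

The E-alkene path is the step `COc1ccc([C:3]2=[CH:4][CH2:9][O:5][C:1](=O)[C@@H:2]2C)cc1>>COc1ccc(/[C:3]([CH:4]=[CH2:9])=[CH:2]/C)cc1.O=[C:1]=[O:5]`, and the Z-alkene path is the step `COc1ccc([C:3]2=[CH:4][CH2:9][O:5][C:1](=O)[C@H:2]2C)cc1>>COc1ccc(/[C:3]([CH:4]=[CH2:9])=[CH:2]\C)cc1.O=[C:1]=[O:5]`. The bonds that change are the same on both. C2-C1 breaks and C9-O5 breaks, so that C1 and O5 leave the ring as carbon dioxide, with the carbonyl oxygen still on C1. O5-C1 rises to a double bond. C2-C3 rises to a double bond, C4-C9 rises to a double bond, and C3-C4 drops to a single bond. The fork therefore lies in the geometry of the double bond between C2 and C3. The E-alkene has the methyl group on C2 across from the aryl ring on C3, and the Z-alkene has these two groups on one side.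

The forecaster reasoned that the aryl ring would stay coplanar with the forming diene if it could. It reasoned that a methyl group cis to that ring would force the ring out of conjugation on the Z-alkene path. The forecaster thought that a methyl group cis to the vinyl fragment would let the aryl ring stay in plane on the E-alkene path. The forecaster expected that the E-alkene path would have the lower barrier. The forecaster also guessed a figure for the gap between the two barriers.

Energies enter at this point, and unless something else is named, an energy here is an electronic energy at ωB97M-V/def2-TZVP on geometries from B3LYP-D3(BJ)/def2-SVP in the gas phase, and a barrier is counted from the reactant at its lowest located minimum. The blind forecast that the E-alkene path would have the lower barrier does not hold: the barrier in electronic energy above the reactant at its lowest located minimum at ωB97M-V/def2-TZVP//B3LYP-D3(BJ)/def2-SVP in the gas phase on the Z-alkene path, 42.2 kcal/mol, is lower than that on the E-alkene path, 46.5 kcal/mol. On the size of the separation, the blind forecast of 2.0 kcal/mol for the gap by which the E-alkene path would lie below the other, both barriers taken in electronic energy above the reactant at its lowest located minimum at ωB97M-V/def2-TZVP//B3LYP-D3(BJ)/def2-SVP in the gas phase, came out 6.3 kcal/mol too large.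

The Z-alkene path is favoured over the E-alkene path, of the paths computed. Set side by side, the barrier in electronic energy above the reactant at its lowest located minimum at ωB97M-V/def2-TZVP//B3LYP-D3(BJ)/def2-SVP in the gas phase of the Z-alkene path lies 4.3 kcal/mol below that of the E-alkene path.

Each path ends in carbon dioxide and its own diene, `C=C/C(=C\C)c1ccc(OC)cc1` on the E-alkene path and `C=C/C(=C/C)c1ccc(OC)cc1` on the Z-alkene path. For these two overall steps, the reaction energy in electronic energy between the separate, relaxed molecules of the two sides at ωB97M-V/def2-TZVP//B3LYP-D3(BJ)/def2-SVP in the gas phase on the Z-alkene path, 1.3 kcal/mol, is lower than that on the E-alkene path, 2.8 kcal/mol.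

The two saddle points come next, and for their description bond orders are Wiberg bond orders in the IAO basis, at B3LYP-D3(BJ)/def2-SVP. The transition state is central in both paths. Across the pair, the two paths are about the same in the mean share of their change in bond order that the two breaking bonds have made, the share of its change in bond order that C2-C1 has made and the share of its change in bond order that C9-O5 has made, all at the transition state. The balance between the two breaking bonds can then be read path by path. At the E-alkene transition state, C2-C1 is less advanced than C9-O5, and at the Z-alkene transition state, C9-O5 is further along than C2-C1. The two saddle points part in one quantity, the synchronicity: the synchronicity at the Z-alkene transition state, 0.61, is larger than that at the E-alkene transition state, 0.55.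

A second pair of barriers stands beside the first: the barrier in electronic energy above the reactant at its lowest located minimum at B3LYP-D3(BJ)/def2-SVP in the gas phase on the Z-alkene path, 36.6 kcal/mol, is lower than that on the E-alkene path, 41.0 kcal/mol.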